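The forecaster could see the structures, the bonds that change, the level and the medium, and it saw no number from the calculation. The reaction as drawn is `CO[c:5]1o[cH:9][cH:4][cH:7]1.CC/[CH:3]=[N:2]/C>>CC[C@H:3]1[C@:5]2(OC)O[C@@H:9]([CH:4]=[CH:7]2)[N:2]1C`.

The step drawn here, read from left to right, is a hetero-Diels-Alder reaction of a diene with a heterodienophile.

Partner A is `CO[c:5]1[cH:7][cH:4][cH:9]o1`, which bears C4, C5, C7 and C9, and partner B is `CC/[CH:3]=[N:2]/C`, which bears N2 and C3. C5 carries the methoxy group and sits in a five-membered ring with the ring oxygen, C7, C4 and C9. C3 carries the ethyl group and is double-bonded to N2, which carries a methyl group. Two bonds form, C5-C3 and C9-N2, and the ring oxygen ends up as a bridge between C5 and C9. C3-N2 drops to a single bond, C5-C7 and C4-C9 drop to single bonds, and C7-C4 rises to a double bond.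

The forecaster reasoned that the methoxy group on C5 would make partner A the electron donor. It reasoned that the barrier would reflect two costs: partner A would have to give up the stabilisation of its ring, and partner B would be a poor match. The forecaster expected C5-C3 near a typical length for a forming carbon-carbon bond, and C9-N2 should be considerably longer. The forecaster judged that the step would release only a moderate amount of energy, so the transition state should be central.

Now to the structure the calculation reaches. This saddle point is the endo one, and its reacting atoms form a ring of six atoms. The optimised geometry has a single imaginary frequency of 568i cm-1, and along the path the bonds change in one stage.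

The carbon-carbon contact comes out with C5-C3 measuring 2.02 Å at the transition state. The forecast of 2.15 Å for C5-C3 was 0.13 Å too long, which counts as a hit.

The carbon-nitrogen contact has C9-N2 measuring 2.07 Å. The forecast of 2.55 Å for C9-N2 was 0.48 Å too long.

The path closes with C5-C3 measuring 1.58 Å at the product end of the path and C9-N2 measuring 1.48 Å.

How far have these two bonds come at the saddle point? The charges are IAO charges and the bond orders are of Wiberg's kind, in the IAO basis, at B3LYP-D3(BJ)/def2-SVP. The structure carries a bond order of 0.47 for C5-C3 at the transition state and a bond order of 0.42 for C9-N2. Put as progress, C5-C3 stands at 52% of its change in bond order, and C9-N2 stands at 44% of its change in bond order. The two forming bonds have made 48% of their change in bond order on average, with a synchronicity of 0.92 at the transition state. The blind forecast that the transition state would be central holds: the transition state is central.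

Inside partner A the saddle point carries a bond order of 1.61 for C7-C4 at the transition state, a bond order of 1.18 for C5-C7 and a bond order of 1.27 for C4-C9. Partner B keeps a bond order of 1.38 for C3-N2. Between the two molecules, partner A has given up 0.18 e of charge at the transition state, and partner B has taken up 0.18 e of charge at the transition state.

What does it cost to reach this geometry? The level is ωB97M-V/def2-TZVP//B3LYP-D3(BJ)/def2-SVP in the gas phase, the energies are given in electronic energy and a barrier is counted from the separated molecules, unless something else is named. Split into bending the molecules and letting them meet, the 29.3 kcal/mol of electronic energy to distort partner A, the 19.9 kcal/mol of electronic energy to distort partner B and the electronic interaction energy of -20.9 kcal/mol between them add up to the barrier of 28.3 kcal/mol in electronic energy above the separated molecules at B3LYP-D3(BJ)/def2-SVP in the gas phase.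

Across the whole step the calculation arrives at a -5.7 kcal/mol reaction energy between the separate, relaxed molecules of the two sides, in electronic energy at ωB97M-V/def2-TZVP//B3LYP-D3(BJ)/def2-SVP in the gas phase.

Now the height of the climb across the methods.

On the geometries optimised at B3LYP-D3(BJ)/def2-SVP, the saddle point's and those of the minima on both sides, the barrier in electronic energy above the separated molecules in the gas phase comes to 28.3 kcal/mol at B3LYP-D3(BJ)/def2-SVP, 28.4 kcal/mol at PBE0-D3(BJ)/def2-TZVP, 31.5 kcal/mol at ωB97X-D/6-311+G(d,p), 33.9 kcal/mol at ωB97X-D/def2-TZVP and 31.1 kcal/mol at ωB97M-V/def2-TZVP. The blind forecast of 31.0 kcal/mol for the barrier in electronic energy above the separated molecules at ωB97M-V/def2-TZVP//B3LYP-D3(BJ)/def2-SVP in the gas phase was 0.1 kcal/mol too low, which counts as a hit.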